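In `C[C:8]#[N+:4][CH2-:3]` a methyl group sits on C8, and C3 is a methylene end with two hydrogens and a formal negative charge. Its neighbour N4 bears the formal positive charge and stands between C3 and C8. In `C[C:7]#[C:1]Br` a methyl group sits on C7 and a bromine atom on C1, and these two carbons are joined by a triple bond. The reaction as drawn is `C[C:8]#[N+:4][CH2-:3].C[C:7]#[C:1]Br>>C[C:8]1=[N:4][CH2:3][C:7](C)=[C:1]1Br`.

The step drawn here, read from left to right, is a 1,3-dipolar cycloaddition of a nitrile ylide to an alkyne.

Which atoms of the two molecules become bonded? Two bonds form, and each joins an end of the ylide to an end of the alkyne. The new bond C8-C1 links the carbon with the ylide's methyl group to the carbon with the bromine. The new bond C3-C7 links the methylene end to the carbon with the alkyne's methyl group.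

Which end of the alkyne goes where is thereby settled by the drawing: bromine lies beside the former nitrile carbon, and the alkyne's methyl group lies beside the methylene carbon.

What do the two molecules make? The two new bonds close a five-membered ring, `C[C:8]1=[N:4][CH2:3][C:7](C)=[C:1]1Br`, made of C8, N4, C3, C7 and C1. The formal charges of the ylide are gone from N4 and C3, and C3 is a ring methylene group. The carbon-nitrogen triple bond of the ylide stands as a carbon-nitrogen double bond in the ring, and C8 bears its methyl group. C1-C7 is now a double bond, with bromine on C1 and methyl on C7.

Both barriers are electronic energies in the gas phase, counted from the separated molecules, on geometries from B3LYP-D3(BJ)/def2-SVP. At B3LYP/def2-SVP this step's barrier is 12.4 kcal/mol, at B3LYP-D3(BJ)/def2-SVP 6.1 kcal/mol: a move by -6.3 kcal/mol. Its class, 31 steps computed alike, has a median of -6.4 kcal/mol for that change, with eight of ten from -11.5 kcal/mol to -5.6 kcal/mol: this step lies inside that span. A next step of this class computed alike: its barrier at B3LYP/def2-SVP plus the class's median, give or take 5.1 kcal/mol, is what to expect at B3LYP-D3(BJ)/def2-SVP: it held in eight of ten or more of these steps. For this step too the sum came within the allowance: 6.0 kcal/mol, 0.1 kcal/mol from its barrier at B3LYP-D3(BJ)/def2-SVP; taken as it is, the barrier at B3LYP/def2-SVP misses that at B3LYP-D3(BJ)/def2-SVP by 6.3 kcal/mol; this step is one of the 31 steps counted.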